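Which bonds have to be made and broken in `Cl/[CH:1]=[CH:8]\[CH:4]=[CH2:3].O=C[CH:6]=[CH2:7]>>O=C[C@@H:6]1[CH2:3][CH:4]=[CH:8][C@H:1](Cl)[CH2:7]1`, and what barrier does the calculation give for this step?

Two bonds have to be made, C3-C6 and C1-C7. As drawn, from left to right, this step is a Diels-Alder reaction.

Let us take the two molecules in turn. The chlorine-bearing molecule `[CH2:3]=[CH:4]/[CH:8]=[CH:1]\Cl` is the diene. Its chain runs C1, C8, C4, C3, with double bonds at C8-C1 and C3-C4, joined through the single bond C4-C8. Chlorine sits on C1, drawn cis to C4 across the C8-C1 double bond, and C3 is a methylene end. The partner `[CH2:7]=[CH:6]C=O` is acrolein, with its double bond at C6-C7. C6 bears the aldehyde group, and C7 is a methylene end.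

Now pair the ends. C3, the methylene end of the diene, bonds to C6, the carbon bearing the aldehyde group. C1, the carbon bearing chlorine, bonds to C7, the methylene end of acrolein.

Of the bonds already present, none breaks outright; four of them change order. C3-C4 drops to a single bond, C8-C1 drops to a single bond, and C6-C7 drops to a single bond. C4-C8 rises to a double bond. The carbon-oxygen double bond of the aldehyde group is drawn unchanged on each side of the arrow.

At the saddle point the six reacting atoms form a ring, with the diene s-cis and the transition state exo.

The product `O=C[C@@H:6]1[CH2:3][CH:4]=[CH:8][C@H:1](Cl)[CH2:7]1` carries a new six-membered carbon ring with one double bond, at C4-C8; C1 bears the chlorine, C6 bears the aldehyde group, and C7 is the methylene between them.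

On geometries from B3LYP-D3(BJ)/def2-SVP throughout: electronic energies in the gas phase, with barriers from the separated molecules.

17.9 kcal/mol at B3LYP-D3(BJ)/def2-SVP, 22.2 kcal/mol at B3LYP-D3(BJ)/def2-TZVP: this step's barrier moves by +4.3 kcal/mol between the two.

In its class, 3,831 steps computed alike, the same change comes to +4.1 kcal/mol in the median and to between +3.3 kcal/mol and +5.1 kcal/mol in eight of ten: this step lies inside that span.

For a next step of this class computed alike: add the class's median to the barrier at B3LYP-D3(BJ)/def2-SVP and allow for 1.0 kcal/mol: so near the sum came to the barrier at B3LYP-D3(BJ)/def2-TZVP in eight of ten or more of these steps.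

Held against this step: the sum, 22.0 kcal/mol, lies 0.2 kcal/mol from the barrier at B3LYP-D3(BJ)/def2-TZVP, 22.2 kcal/mol: inside the allowance.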